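`COc1ccc([C:5]#[N+:6][CH2-:9])cc1.FC(F)(F)[CH:2]=[CH2:4]`

Which bonds have to be made and which broken at C5, C9, C2 and C4 in this step, `COc1ccc([C:5]#[N+:6][CH2-:9])cc1.FC(F)(F)[CH:2]=[CH2:4]>>COc1ccc([C:5]2=[N:6][CH2:9][C@H:2](C(F)(F)F)[CH2:4]2)cc1`?

The step drawn here, read from left to right, is a 1,3-dipolar cycloaddition of a nitrile ylide to an alkene.

Two bonds have to be made. C5-C4 is new on the right, and it joins the ylide carbon that bears the aromatic ring to the methylene end of the alkene. C9-C2 is new as well, and it joins the methylene end of the ylide to the alkene carbon that bears the trifluoromethyl group. No pair of atoms is parted. C4-C2, the double bond of the alkene, drops to a single bond, and the triple bond between carbon and nitrogen in the ylide is drawn as a double bond on the right.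

Take the left side one molecule at a time. One molecule is the nitrile ylide, a chain of three atoms, C5, N6 and C9, with a formal positive charge on N6 and a formal negative charge on C9. The group on C5 is a benzene ring with a methoxy group para to the chain. The other molecule is the alkene, where C2 carries the trifluoromethyl group and one hydrogen, and C4 carries two hydrogens.

The right side is one neutral molecule built on a five-membered ring of C5, N6, C9, C2 and C4. C2 is a stereocentre there, drawn as one configuration.

Both reaction energies are taken between the separate, relaxed molecules of the two sides, the reactant side's energy being taken off the product side's; geometries, harmonic frequencies and energies are all computed at B3LYP-D3(BJ)/def2-SVP in the gas phase; throughout this class two molecules become one; each species counts as an ideal gas at 1 atm, 298.15 K. The electronic reaction energy of this step, -76.1 kcal/mol, becomes -56.5 kcal/mol in free energy: the correction amounts to +19.6 kcal/mol. Two molecules end as one, so free motion has turned into vibration: the entropy term alone comes to +15.1 kcal/mol; beside the entropy term stands +4.5 kcal/mol of zero-point energy and thermal enthalpy. Over 22,021 computed steps of every class in which two molecules become one (up to 28 non-hydrogen atoms), the median correction is +18.1 kcal/mol, four in five from +16.1 kcal/mol to +19.7 kcal/mol; for a step whose class is not counted, that gives: electronic reaction energy plus 18.1 kcal/mol, margin 2.0 kcal/mol. That count is mostly of cycloadditions, though, and a whole class of any kind can lie outside its margin, often at about 15 kcal/mol. The 262 steps counted for this class have their median correction at +19.4 kcal/mol, and four in five of the corrections lie between +18.3 kcal/mol and +20.3 kcal/mol; the step told here stands inside that range. The reaction energy in free energy of a further step of this class is estimated by its electronic reaction energy plus 19.4 kcal/mol, the margin being 1.1 kcal/mol, as far as that range reaches from the median; the margins told here describe the correction's spread, not the reaction energy's accuracy. For this step the count of molecules alone leads to -58.0 kcal/mol, the calculation to -56.5 kcal/mol: a gap of 1.5 kcal/mol, inside the count's margin of 2.0 kcal/mol. With the class's median instead, -76.1 kcal/mol plus 19.4 kcal/mol makes -56.7 kcal/mol, 0.2 kcal/mol away from the computed -56.5 kcal/mol, inside the class's margin of 1.1 kcal/mol; of the two the class's rule lands nearer.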